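In the reactant `C[SiH:7](C)[O:8]/[CH:4]=[CH:1]\[CH:9]=[N:5]\c1ccc(Cl)cc1`, O8 carries a dimethylsilyl group: Si7 bears two methyl groups and one hydrogen, and its fourth neighbour is O8. The other neighbour of O8 is C4, a carbon with one hydrogen that stands in a double bond to C1. C1, which also bears one hydrogen, is joined by a single bond to C9, and C9, again with one hydrogen, is the carbon of an imine whose nitrogen is N5. N5 bears a para-chlorophenyl group. The atoms O8, C4, C1, C9 and N5 make up an open chain of five, with the silyl group at one end of it and the aryl group at the other. The product `C[SiH:7](C)[N:5](c1ccc(Cl)cc1)/[CH:9]=[CH:1]\[CH:4]=[O:8]` is an isomer of the reactant, with an aldehyde at one end of the chain, C4 being its carbon and O8 its oxygen, and a nitrogen with three neighbours at the other. As drawn, from left to right, this step is a 1,5-shift of a silyl group from oxygen to nitrogen. The new bond on the product side is N5-Si7, and the bond that is gone is O8-Si7: Si7 passes from O8 to N5. C4-O8 rises to a double bond, and C1-C4 drops to a single bond. C9-C1 rises to a double bond, and N5-C9 drops to a single bond. O8 has two neighbours in the reactant and one in the product. The three neighbours of N5 in the product are Si7, C9 and a ring carbon of the aryl group. All energies are electronic energies in the gas phase; each reaction energy is taken between the reactant and the product, each at its lowest located minimum; both levels are run on one set of geometries, from B3LYP-D3(BJ)/def2-SVP. This step's reaction energy is 4.7 kcal/mol at M06-2X/def2-TZVP and 2.6 kcal/mol at ωB97M-V/def2-TZVP; the shift is -2.1 kcal/mol. For this class (66 counted steps), the median shift is -1.4 kcal/mol and eight of ten fall between -2.1 kcal/mol and -0.7 kcal/mol; this step is among those counted and lies at the lower end of that span. With a further step of this class in hand, the class's rule gives that step's reaction energy at ωB97M-V/def2-TZVP as the one at M06-2X/def2-TZVP less 1.4 kcal/mol, give or take 0.7 kcal/mol (how far that span reaches from its median); the margin is on the shift between the two levels alone, not on how accurate either level is. For this step the rule yields 4.7 kcal/mol less 1.4 kcal/mol, that is 3.3 kcal/mol; at ωB97M-V/def2-TZVP the calculation gives 2.6 kcal/mol, a gap of 0.7 kcal/mol, inside the margin.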